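`[c:2]1([n:1]nc2cc(nc([n:9]21)[CH3:8])C)-[c:6]1[c:7]([O:5]C)cc(c[cH:3]1)O`

We begin with the aryl ring on C6, the part that moves, which turns on the single bond C6-C2 against the five-membered ring of the fused bicycle. Here is the whole molecule on the board: `[c:2]1([n:1]nc2cc(nc([n:9]21)[CH3:8])C)-[c:6]1[c:7]([O:5]C)cc(c[cH:3]1)O`

The motion is a turn about the bond that joins two aromatic rings, through the plane. The aryl ring also carries a hydroxy group on the carbon opposite C6. The five-membered ring holds three nitrogens, N1 and N9 among them, and shares an edge with a six-membered ring that bears a methyl group at each of two carbons, the one holding H8 sitting on the carbon bonded to N9. Around C6-C2, C7 bears a methoxy group, C3 bears a hydrogen, N9 belongs to a fused ring and N1 is bare. Behind coordinates and energies stands OrbMol v2 (a neural network potential).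

The forecaster began from the unlike edges of each ring, with only H3 on C3, the methoxy oxygen O5 on C7, the bare nitrogen N1 on one side of C2 and the bridgehead N9 on the other. It reasoned that the methyl group holding H8 could not sit in the plane beside either ortho position, and it pictured a strongly twisted minimum with the methoxy side leaning toward N1. It stopped short of a perpendicular arrangement, since some conjugation survived and the five-membered ring splayed its outer bonds apart. The flat form at issue looked to it the easier of the pair, as H3 rather than the methoxy group met the methyl group, yet H3 still pressed hard against the methyl hydrogens. On the other edge it saw O5 and the lone pair on N1 repelling each other, cancelling much of what flattening gained. With the methyl group free to rotate and the bonds free to bend, it settled on a moderate barrier rather than a severe one.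

Now we put the forecast beside the calculation and read the path atom by atom. In the flat form C7 lines up with N1, and C3 with N9. A second flat form, C7 beside N9, was left out. The twist of one ring against the other reads 13° at the top of the barrier, against about 65° in the starting form and about 65° in the final form, and on the twist at the start the forecaster named 62°, which is about 3° too narrow. At the top of the barrier the torsion C7-C6-C2-N9 comes to 162°. C6-C2 is 1.47 Å in the starting form, 1.49 Å at the top of the barrier and 1.47 Å in the final form. The angle C6-C2-N1 runs from 124° through 120° at the top of the barrier to 124°. Where C7 passes N1, the nearest approach is O5···N1 at 2.54 Å. On the edge where C3 faces N9, the closest contact at the top of the barrier is H3···H8 at 1.85 Å. The potential aims to copy ωB97M-V/def2-TZVPD. Next we move from geometry to energy along the same path. Gas-phase electronic energy is meant, measured from the starting form. We locate a saddle point 20.9 kcal/mol above the start. A single starting conformer lies behind the barrier. The end lies at 0.0 kcal/mol against the start, which counts as level. The forecast of 8.0 kcal/mol for the barrier was 12.9 kcal/mol too low.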